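`O=[C:10]1[O:3][C@@H:11]2[CH:6]=[CH:8][C@@:7]1(F)[CH:1]=[C:5]2c1ncco1>>O=[C:10]=[O:3].F[c:7]1[cH:8][cH:6][cH:11][c:5](-c2ncco2)[cH:1]1`

`O=[C:10]1[O:3][C@@H:11]2[CH:6]=[CH:8][C@@:7]1(F)[CH:1]=[CH:5]2>>O=[C:10]=[O:3].F[c:7]1[cH:8][cH:6][cH:11][cH:5][cH:1]1`

The two reactions drawn here belong to one class: read from left to right, each is a retro-Diels-Alder loss of carbon dioxide from the bicyclic adduct of a 2-pyrone and an alkyne.

The single change between the two structures stands on C5: the oxazol-2-yl member carries an oxazol-2-yl group there, and the hydrogen member carries a hydrogen atom. The oxazol-2-yl group is a five-membered ring of three carbons, one nitrogen and one oxygen, joined through the carbon that lies between nitrogen and oxygen. Each reactant is a bicycle with the bridgehead atoms C7 and C11, linked by three two-atom bridges. One bridge consists of the carbonyl carbon C10 and the ring oxygen O3; the other two are the double bonds C8-C6 and C1-C5. C7 bears fluorine and C11 bears hydrogen. In both members two bonds break, C7-C10 and C11-O3, and no new bond forms between separate atoms. O3-C10 rises to a double bond, and C10 leaves with O3 and the carbonyl oxygen as carbon dioxide. The six-membered carbon ring through C7, C8, C6, C11, C5 and C1 stays intact and becomes a benzene ring. C5 is an end of neither breaking bond: it is bonded directly to C11, one end of C11-O3, and is linked to C7 through C1. The hydrogen member gives fluorobenzene. The oxazol-2-yl member gives a fluorobenzene with the oxazol-2-yl group on C5, and C1 stands between C5 and the fluorine-bearing C7.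

The geometries come from the gas phase for both media; the kind of energy and the level stay the same throughout: electronic energy, at B3LYP-D3(BJ)/def2-SVP; gaps of 1.0 kcal/mol or less are left uncalled; either member's barrier starts from the reactant at its lowest located minimum.

For the oxazol-2-yl member the barrier in the gas phase is 14.2 kcal/mol, for the hydrogen member it is 13.1 kcal/mol; the gap is 1.1 kcal/mol, and the lower barrier is the hydrogen member's.

In a conductor-like polarizable continuum model of toluene one finds a barrier of 13.9 kcal/mol for the oxazol-2-yl member and of 12.6 kcal/mol for the hydrogen member; the hydrogen member's is the lower by 1.3 kcal/mol.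

The barriers move by -0.3 kcal/mol for the oxazol-2-yl member and by -0.5 kcal/mol for the hydrogen member between the gas phase and the conductor-like model of toluene: the gap (the hydrogen member's barrier less the oxazol-2-yl member's) goes from -1.1 kcal/mol to -1.3 kcal/mol and so moves by 0.2 kcal/mol.

With 329 pairs of 247 reactions of this class counted, by size, the median move is 0.5 kcal/mol for a barrier and 0.2 kcal/mol for a gap, and eight gaps of ten move by 0.4 kcal/mol or less; 129 of the pairs have a gap that is called in the gas phase: in the conductor-like model of toluene the order is kept in 115 of these, turned round in none and too close to call in 14; this pair is one of those counted.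

For a further pair of this class, carry the gap over from the gas phase to the conductor-like model of toluene unchanged and allow 0.4 kcal/mol, which covers eight cases of ten; the barriers themselves move at least twice as far: 0.5 kcal/mol in the median against 0.2 kcal/mol; the 0.4 kcal/mol comes from the spread of the gaps' moves and says nothing of the error of the continuum model.

For this pair the gap's move is 0.2 kcal/mol: within the 0.4 kcal/mol that covers eight cases of ten; the order of the two holds, with the hydrogen member the lower in the gas phase as in the conductor-like model of toluene.

How often such an estimate holds was counted on some computed cases of the class; for further cases it may hold less often.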